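In `CCC(=O)[C@@:4](C)([CH2:3][CH:6]=[CH2:8])[CH:5]=[CH2:2]>>CCC(=O)/[C:4](C)=[CH:5]/[CH2:2][CH2:8][CH:6]=[CH2:3]`, C4 is a quaternary carbon carrying four different groups: a methyl group, the carbonyl carbon of an ethyl ketone, a vinyl group made of C5 and C2, and an allyl group made of C3, C6 and C8.

As drawn, from left to right, this step is a Cope rearrangement.

The two alkenes of the starting ketone are C5-C2 and C8-C6, and they are linked through C4 and C3. In the product, C8-C2 is the new bond, joining two carbons that were terminal methylenes, and C3-C4 is lost. C4-C5 rises to a double bond, which leaves C4 as an alkene carbon bearing the methyl and carbonyl groups. C6-C3 rises to a double bond, so C3 is the new terminal methylene. C5-C2 and C8-C6 each drop to a single bond. At the saddle point the six reacting atoms form a ring in the chair form, and the carbonyl oxygen lies on the same side of its bond to C4 as the forming double bond C4-C5.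

The two barriers told here count from the reactant at its lowest located minimum; in this class one molecule passes through the saddle point; all at B3LYP-D3(BJ)/def2-SVP in the gas phase, the geometries and harmonic frequencies too. Zero-point energy is what a molecule's vibrations keep at absolute zero; a barrier takes in its change from starting point to saddle point. This step's barrier goes from 27.7 kcal/mol in electronic energy to 27.0 kcal/mol with zero-point energy: by -0.7 kcal/mol. Counted over 506 of the class's steps, the correction has a median of -1.1 kcal/mol; the middle four fifths reach from -1.5 kcal/mol to -0.5 kcal/mol; the step told here lies inside that range. With only the electronic barrier of a further step in hand: take off 1.1 kcal/mol, keep 0.6 kcal/mol as margin; at least four of five counted steps lay inside. Checked on this step itself: 26.6 kcal/mol from the rule, 27.0 kcal/mol from the calculation, a distance of 0.4 kcal/mol, inside the margin. This step's electronic barrier is better taken from ωB97M-V/def2-TZVP, which on the same geometries gives 35.8 kcal/mol.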